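The first thought on seeing `CC(O[C@H]1C[C@H](O[C@@]2(C1)C[C@@](C[C@@H](O2)CO)(C)[OH:3])CCO)=O.[C:7](=O)([n+:4]1ccc(N(C)C)cc1)C.[C:2]([O-:8])(=O)C(C)C>>[C:7](C)(=O)[O:3][C@@]1(C)C[C@H](CO)O[C@@]2(C1)C[C@H](C[C@H](O2)CCO)OC(C)=O.[OH:8][C:2](C(C)C)=O.CN(C)c1cc[n:4]cc1` was that the acetyl dimethylaminopyridinium should be a very good electrophile with an excellent leaving group. The change drawn is an acyl transfer from an acyl pyridinium ion to an alcohol, with a carboxylate taking the proton. The forecaster had the drawings, the changing bonds, the method and what was asked, but no number.

In the substrate, O3 and H3 make up a tertiary hydroxyl group on a ring carbon that also bears a methyl group. That carbon lies in one of two six-membered rings joined at a spiro carbon. In the acetyl dimethylaminopyridinium, C7 is bonded to the ring nitrogen N4, which bears the formal positive charge. The isobutyrate bears the formal negative charge on O8. In the products, O3 carries the acetyl group, the former H3 is bonded to O8, and N4 is a neutral pyridine nitrogen.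

In the gas phase the reactants were expected to form a tight and strongly stabilised ion pair. The dimethylamino group was expected to temper the electrophile by donating into the ring. The forecaster reasoned that the methyl group and the ring carbons at the carbinol centre would hinder approach to C7. The carboxylate would also have to give up part of its electrostatic contact with the cation. These costs should raise the barrier compared with a primary alcohol.

For the saddle point, the forecaster reasoned that an alkoxide would be far more basic than the carboxylate, so the proton should move little until O3 had bonded substantially to C7. Oxonium character on O3 was thought to acidify H3 strongly, so the proton should be roughly shared between O3 and O8. The forecaster expected O3-C7 to be long compared with a normal ester single bond, and it expected O3-H3 to be clearly stretched.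

Both energies and geometries stem from a neural network potential, OrbMol v2. The potential was trained to match ωB97M-V/def2-TZVPD. Each electronic energy holds a correction from a small network taught on related steps at the potential's target DFT level. The zero is the minimum at the start of the path, in gas-phase electronic energy; in that minimum the molecules lie together as a single complex. The step has a -5.5 kcal/mol reaction energy from start to end of the path, the products staying together as one complex. The climb comes out as an activation barrier of 17.5 kcal/mol. The blind forecast of 12.0 kcal/mol for the barrier lies 5.5 kcal/mol under the calculated value. Only one starting arrangement and conformer of the partners was followed.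

Now the geometry. GFN2-xTB supplied the Wiberg bond orders. In the reactants the calculation places C7-N4 measuring 1.45 Å at the reactant end and O3-H3 measuring 0.99 Å at the reactant end of the path. On the product side the computed structure shows O3-C7 measuring 1.35 Å at the product end of the path and H3-O8 measuring 0.98 Å at the path's product end. At the pyridine nitrogen, the saddle point has a C7-N4 length of 1.55 Å in the transition structure and C7-N4 with a bond order of 0.78. At the carboxylate, the same structure shows C2-O8 with a bond order of 1.29. The proton's contact with the carboxylate oxygen appears as H3-O8 measuring 1.15 Å at the saddle point and H3-O8 with a bond order of 0.49. The new ester link at the saddle point has O3-C7 with a bond order of 0.45 and O3-C7 measuring 1.83 Å in the transition state. The guess of 1.70 Å for O3-C7 is 0.13 Å shorter than the calculated value. The hydroxyl group of the substrate, in the same structure, has O3-H3 with a bond order of 0.33 and O3-H3 measuring 1.28 Å at the saddle point. The guess of 1.20 Å for O3-H3 is 0.08 Å shorter than the calculated value. The electronic energies include no zero-point energy, and a hydrogen moves in this step. A hydrogen bond that is not drawn joins a hydroxyl hydrogen that stays on its atom to an oxygen (one bond from C2) at all three points. At the end of this path the pyridine has left the carbon; a shallow tetrahedral adduct on the way is not ruled out at the reference level.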